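`C/[N:9]=[N+:3](\C)[N-:7]C(=O)C(F)(F)F.CO[C:5]#[C:1]C`

The two new bonds to make are N9-C5 and N7-C1, and the drawing that sets them out is `C/[N:9]=[N+:3](\C)[N-:7]C(=O)C(F)(F)F.CO[C:5]#[C:1]C>>CO[C:5]1=[C:1](C)[N:7](C(=O)C(F)(F)F)[N:3](C)[N:9]1C`. Nothing is drawn as breaking outright. N9-N3 drops to a single bond, and the C5-C1 triple bond of the starting material stands as a double bond in the product. The step drawn here, read from left to right, is a 1,3-dipolar cycloaddition of an azimine to an alkyne.

Read the partners as a chemist would. N9 carries a methyl group, N3 carries a methyl group and the formal positive charge, and N7 carries the formal negative charge and the trifluoroacetyl group. On the other partner, C5 bears the methoxy group and C1 bears a methyl group. N9 joins C5 and N7 joins C1, so a ring closes, and the product ring holds five atoms: C5, C1, N7, N3 and N9. At the saddle point the reacting atoms form a ring of five atoms.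

That saddle point and the minima on both sides were optimised at B3LYP-D3(BJ)/def2-SVP, and each other level here is a single point on those geometries. How high is the barrier, and how far does the number differ from level to level? What happens to the reaction energy across the same levels? The level is B3LYP-D3(BJ)/def2-SVP in the gas phase and the energies are given in electronic energy, unless something else is named; a barrier is counted from the separated molecules.

Start with two single points that share one basis set. Going from B3LYP-D3(BJ)/def2-SVP to B3LYP/6-31G(d)//B3LYP-D3(BJ)/def2-SVP, in electronic energy in the gas phase, raises the barrier, counted from the separated molecules, by 9.9 kcal/mol. Going from B3LYP-D3(BJ)/def2-SVP to B3LYP-D3(BJ)/6-31G(d)//B3LYP-D3(BJ)/def2-SVP, in electronic energy in the gas phase, moves the barrier, counted from the separated molecules, by 0.7 kcal/mol, which counts as about the same. The third single point keeps the method of the geometry's level and changes the basis set alone. Going from B3LYP-D3(BJ)/def2-SVP to B3LYP-D3(BJ)/def2-TZVP//B3LYP-D3(BJ)/def2-SVP, in electronic energy in the gas phase, raises the barrier, counted from the separated molecules, by 7.2 kcal/mol. The fourth changes method and basis set both. Going from B3LYP-D3(BJ)/def2-SVP to ωB97X-D/6-311+G(d,p)//B3LYP-D3(BJ)/def2-SVP, in electronic energy in the gas phase, raises the barrier, counted from the separated molecules, by 7.9 kcal/mol.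

Now the barriers themselves, with the geometry's own level at the head of the list. On the geometries optimised at B3LYP-D3(BJ)/def2-SVP, the saddle point's and those of the minima on both sides, the barrier in electronic energy above the separated molecules in the gas phase comes to 5.4 kcal/mol at B3LYP-D3(BJ)/def2-SVP, 15.3 kcal/mol at B3LYP/6-31G(d), 4.7 kcal/mol at B3LYP-D3(BJ)/6-31G(d), 12.6 kcal/mol at B3LYP-D3(BJ)/def2-TZVP and 13.2 kcal/mol at ωB97X-D/6-311+G(d,p).

The product side remains, taken in the same order. For the geometry's own level, the step has a reaction energy in electronic energy between the separate, relaxed molecules of the two sides at B3LYP-D3(BJ)/def2-SVP in the gas phase that comes to -71.4 kcal/mol. The first single point gives a reaction energy in electronic energy between the separate, relaxed molecules of the two sides at B3LYP/6-31G(d)//B3LYP-D3(BJ)/def2-SVP in the gas phase that comes to -60.4 kcal/mol. The second gives a reaction energy in electronic energy between the separate, relaxed molecules of the two sides at B3LYP-D3(BJ)/6-31G(d)//B3LYP-D3(BJ)/def2-SVP in the gas phase that comes to -70.3 kcal/mol. The third gives a reaction energy in electronic energy between the separate, relaxed molecules of the two sides at B3LYP-D3(BJ)/def2-TZVP//B3LYP-D3(BJ)/def2-SVP in the gas phase that comes to -60.1 kcal/mol. The fourth gives a reaction energy in electronic energy between the separate, relaxed molecules of the two sides at ωB97X-D/6-311+G(d,p)//B3LYP-D3(BJ)/def2-SVP in the gas phase that comes to -69.5 kcal/mol.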